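Start with what the drawing shows. The diene `[CH2:2]=[CH:7][C:8](=[CH2:9])C(F)(F)F` carries a trifluoromethyl group on C8, an inner carbon of the four-carbon chain; its two ends, C2 and C9, are plain methylene carbons. The alkene partner `[CH2:1]=[CH:4]C(=O)NC` has a methylamide carbonyl on C4, and C1 is its free methylene end. The new bonds are C2-C1 and C9-C4, so a six-membered carbocycle closes. In the product `CNC(=O)[C@H:4]1[CH2:1][CH2:2][CH:7]=[C:8](C(F)(F)F)[CH2:9]1` the amide-bearing carbon C4 is attached to C9, the neighbour of the carbon that bears the trifluoromethyl group. C7-C8 rises to a double bond, and C2-C7, C8-C9 and C1-C4 each drop to a single bond. At the saddle point the reacting atoms form a ring of six atoms, and the approach is endo, with the amide carbonyl s-cis to the C1-C4 double bond.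

How high is the climb? The forecaster reasoned that the trifluoromethyl group pulls electron density out of the diene, so that both partners would be poor in electrons and badly paired. It thought the amide a weaker activator than an ester or an aldehyde, since the nitrogen lone pair should soften the pull of the carbonyl. A barrier above that of the unsubstituted diene with the same amide was therefore expected. For the reaction energy, the forecaster argued that two pi bonds are traded for two sigma bonds, and it expected the substituents to change this trade only slightly.

For the energies that come next, the level is ωB97M-V/def2-TZVP//B3LYP-D3(BJ)/def2-SVP in the gas phase and the energies are given in electronic energy, unless something else is named; a barrier is counted from the separated molecules. On the same geometries, the barrier in electronic energy above the separated molecules in the gas phase, always with the saddle point and the minima on both sides as optimised at B3LYP-D3(BJ)/def2-SVP, comes to 7.9 kcal/mol at B3LYP-D3(BJ)/def2-SVP, 6.5 kcal/mol at PBE0-D3(BJ)/def2-SVP, 15.4 kcal/mol at ωB97X-D/6-311+G(d,p), 16.8 kcal/mol at ωB97X-D/def2-TZVP and 15.2 kcal/mol at ωB97M-V/def2-TZVP. On the height of the climb, the blind forecast of 22.0 kcal/mol for the barrier in electronic energy above the separated molecules at ωB97M-V/def2-TZVP//B3LYP-D3(BJ)/def2-SVP in the gas phase was 6.8 kcal/mol too high.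

Each level can also be set against the one that supplied the geometry. In the first case, set against B3LYP-D3(BJ)/def2-SVP, PBE0-D3(BJ)/def2-SVP//B3LYP-D3(BJ)/def2-SVP lowers the barrier, counted from the separated molecules, by 1.4 kcal/mol, both in electronic energy in the gas phase. With the next functional, set against B3LYP-D3(BJ)/def2-SVP, ωB97X-D/6-311+G(d,p)//B3LYP-D3(BJ)/def2-SVP raises the barrier, counted from the separated molecules, by 7.5 kcal/mol, both in electronic energy in the gas phase. With its other basis, set against B3LYP-D3(BJ)/def2-SVP, ωB97X-D/def2-TZVP//B3LYP-D3(BJ)/def2-SVP raises the barrier, counted from the separated molecules, by 8.9 kcal/mol, both in electronic energy in the gas phase.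

The ring closure as a whole comes out with a -50.7 kcal/mol reaction energy in electronic energy between the separate, relaxed molecules of the two sides at ωB97M-V/def2-TZVP//B3LYP-D3(BJ)/def2-SVP in the gas phase. The blind forecast of -38.0 kcal/mol for the reaction energy in electronic energy between the separate, relaxed molecules of the two sides at ωB97M-V/def2-TZVP//B3LYP-D3(BJ)/def2-SVP in the gas phase was 12.7 kcal/mol too high.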